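Bonds to make and break in `C[C:5](=[O:3])[C:8](c1ccncc1)=[C:10]=[O:4].[CH:9]#[CH:1]>>C[c:5]1[o:3][cH:9][cH:1][c:10](=[O:4])[c:8]1-c1ccncc1`: O3-C9 and C10-C1 are the two new bonds, and no bond breaks outright, since every other change is a change of order between atoms already joined.

As drawn, from left to right, this step is a [4+2] cycloaddition of an alpha-oxoketene with an alkyne to a 4H-pyran-4-one.

Going through the structures atom by atom, for my own later use. The ketene molecule has a backbone that runs O3, C5, C8, C10, O4. O3 is the acetyl oxygen, double-bonded to C5. C5 also carries a methyl group and is joined to C8 by a single bond. C8 carries a pyridine ring, attached through the ring carbon opposite the ring nitrogen, and has no hydrogen; it is double-bonded to C10. C10 is the ketene carbon, with just two neighbours, C8 and O4, and no substituent of its own. The other molecule is plain acetylene: C9 and C1 joined by a triple bond, with one hydrogen on each and nothing else. Its two ends are alike as drawn, so the labels only record which end goes where.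

Now the step itself. The chain O3, C5, C8, C10 supplies four atoms, and C9 and C1 supply two. O3 bonds to C9 and C10 bonds to C1, so a ring closes. The product ring has six atoms: going round it, O3, C9, C1, C10, C8, C5 and back to O3. Inside that ring, O3-C5 drops to a single bond, C8-C10 drops to a single bond, and C5-C8 rises to a double bond. C9-C1, a triple bond in acetylene, is a double bond in the product. O4 stays on C10, drawn with a double bond on both sides, and is now the ring's carbonyl oxygen.

Where the groups end up: the methyl group sits on C5, right next to the ring oxygen O3. The pyridine ring sits on C8, flanked by C5 and the carbonyl carbon C10. C9 and C1 each still carry their one hydrogen, C9 joined to the ring oxygen and C1 joined to the carbonyl carbon. Two molecules become one, and no atom leaves.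

A bond's progress is the share made of its change in Wiberg bond order from end to end of the path; the energies, electronic, in the gas phase, at B3LYP-D3(BJ)/def2-SVP, count from the complex of the two partners. The step has a barrier of 20.3 kcal/mol and a reaction energy of -62.4 kcal/mol. At the saddle point O3-C9 measures 2.18 Å (bond order 0.19) and C10-C1 measures 2.07 Å (bond order 0.33). 24%: so far, on the mean, the two forming bonds have come at the saddle point; over 244 steps of the class, computed alike, the median is 24%, and the middle eight tenths run from 15% to 27%: this step lies inside that span. Of these steps the half with a reaction energy of -58.4 kcal/mol or under has its saddle points at a median of 23%, the other half at 25%: in this class the bonds have come less far at the saddle points of the more downhill steps; this step is of the more downhill half. Over 154 classes computed alike the classes' saddle points lie at a median of 26% in the most downhill third of the classes, by their median reaction energies (-108.0 kcal/mol to -35.0 kcal/mol), of 39% in the middle third and of 51% in the third at the uphill end (-10.0 kcal/mol to +38.3 kcal/mol); this step's class, at -58.4 kcal/mol, stands in the first third; for related steps textbooks know this direction, the more downhill the earlier the saddle point, as the Hammond postulate. Over the steps of this step's class the bond in O3-C9's place is the further along at the saddle point in 0 of every 100, the one in C10-C1's place in 67; in 33 the two are level or no call can be made; for this step no call can be made. On a next step of this step's class allow for 9 points to either side of the class's median: eight of ten or more of its steps lie within that; less far the more downhill that next step is.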